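The forecaster could see the structures and the bonds that change, and it could see no number of the calculation. The step as drawn is `CCC/C(=N\OCc1ccc(-c2ccccc2)cc1)[C@@H]1C(=O)O[C@](C)(C2OCC(C)(C)CO2)[CH:5]=[C:8]1[O:3][CH2:1][CH:7]=[CH2:2]>>CCC/C(=N\OCc1ccc(-c2ccccc2)cc1)[C@@H]1C(=O)O[C@](C)(C2OCC(C)(C)CO2)[C@@H:5]([CH2:2][CH:7]=[CH2:1])[C:8]1=[O:3]`.

In kind, the step is the Claisen rearrangement of an allyl enol ether.

What do the structures show? In the reactant O3 joins C8 of the ring to C1 of the allyl group, and C2 is the far end of that group. C5 is the ring carbon double-bonded to C8. As drawn, C2-C5 forms and C1-O3 breaks. C8-C5 becomes a single bond and O3-C8 rises to a double bond. C2-C7 turns into a single bond and C7-C1 turns into a double bond.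

What barrier should such a step have? The forecaster assumed a barrier close to that of a plain allyl enol ether. It reasoned that the ester group and the oxime ether would make the enol oxygen a better leaving fragment. The forecaster expected this to lower the barrier slightly. The forecaster argued that the methyl group and the acetal beside C5 should hinder the approach of C2. It thought that this would delay bond formation and offset part of the gain. The forecaster concluded that the barrier should lie slightly below that of the plain ether.

How long should the two changing bonds be at the saddle point? The forecaster pictured a transition state with C1-O3 cleavage advanced and C2-C5 formation at an early stage. It expected the forming bond to be the longer of the two.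

Now the calculation. The structures and energies are those of OrbMol v2, which is a neural network potential. Barriers count from the minimum at the start of the path, in gas-phase electronic energy, if nothing else is said.

What is the barrier? The calculation puts the step at a barrier of 30.6 kcal/mol. The blind forecast of 27.0 kcal/mol for the barrier turned out 3.6 kcal/mol too low. The path was traced from a single starting conformer.

How does the product stand against the reactant? The step has a -16.8 kcal/mol reaction energy, from start to end of the path.

What do the bonds of the array look like at the transition state? The Wiberg bond orders are those of GFN2-xTB. The two bonds drawn as forming and breaking appear as C2-C5 with a bond order of 0.33 at the transition state and C1-O3 with a bond order of 0.43. The allyl part carries C7-C1 with a bond order of 1.39 and C2-C7 with a bond order of 1.54. On the ring side stand C8-C5 with a bond order of 1.43 and O3-C8 with a bond order of 1.40.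

How far apart are the atoms of the two changing bonds? The carbon-oxygen bond that breaks has C1-O3 of length 1.43 Å at the path's start and a C1-O3 distance of 1.92 Å at the transition state. The forecast of 2.05 Å for C1-O3 lay 0.13 Å too long.

The carbon-carbon bond that forms shows C2-C5 of length 1.55 Å at the product end and a C2-C5 distance of 2.25 Å at the transition state. The guess of 2.35 Å for C2-C5 was 0.10 Å too long. The potential was fitted to ωB97M-V/def2-TZVPD. To agree with DFT on similar steps, the energy of the saddle point was lowered by three tenths of a kcal/mol.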